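How high is the barrier for this step, and how long are the two new bonds at the transition state: `[C@H]1([C@H]2CC=C([C@@H](C)C[C@@H]2OC1=O)/[CH:3]=[CH:5]/C(=O)C)C.C1[CH:6]=[CH:9][CH:8]=[CH:7]1>>C[C@H]1C[C@H]2[C@@H]([C@H](C(=O)O2)C)CC=C1[C@H:3]1[C@H:5](C(=O)C)[C@H:6]2[CH:9]=[CH:8][C@@H:7]1C2`?

On seeing the structures, the forecaster thought that the cyclopentadiene would act as the diene and the C3-C5 double bond of the substrate as the dienophile. The forecaster saw the drawings, the bonds that change, the method and what was asked, but no number. It reasoned that both new bonds would form in one step and not at the same rate. The forecaster reasoned that the acetyl group would polarise the double bond and make C3 the more electrophilic end. It expected C3-C7 to be the shorter of the two at the saddle point. The forecaster thought that the ring alkenyl group on C3 would temper this picture. It reasoned that this group would conjugate with the enone and spread the orbital coefficient onto the ring alkene. It also expected that group to hold C7 back somewhat. The forecaster concluded that the difference between the two bonds should be moderate.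

For the barrier, the forecaster pictured the cyclopentadiene as a very reactive diene and thought that a single ketone would activate its partner moderately. It reasoned that a disubstituted dienophile would cost energy. It expected that forming the bond at C3 would sacrifice the extended conjugation of the dienone. The forecaster judged that these costs should raise the barrier above that of a simple terminal enone.

Read left to right, the step is a Diels-Alder reaction. The acetyl group stands on C5 and the ring alkene on C3. In the drawn product, C3-C7 and C5-C6 are new bonds, C5-C3 falls to a single bond, C7-C8 and C9-C6 drop to single bonds, and C8-C9 rises to a double bond.

Now to the energies. The origin of the energies and geometries is a neural network potential, OrbMol v2. The potential was trained to match ωB97M-V/def2-TZVPD. A small network trained on similar steps at the potential's target DFT level corrected geometries and energies alike. The measure is gas-phase electronic energy, from the partners' complex. Across the whole step the computation finds an energy of reaction of -17.1 kcal/mol, from the first minimum to the last. The climb comes out as a 20.9 kcal/mol barrier. The blind forecast of 16.0 kcal/mol for the barrier lies 4.9 kcal/mol under the calculated value. The start is one located arrangement of the partners, in one conformer, which need not be the lowest.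

Next, how far have the bonds changed at the saddle point? GFN2-xTB supplied the Wiberg bond orders and the charges. The two new bonds appear with C3-C7 with a bond order of 0.36 at the saddle and C5-C6 with a bond order of 0.29. The old double bond of the substrate shows C5-C3 with a bond order of 1.40. The carbon chain of the cyclopentadiene shows C7-C8 with a bond order of 1.43, C8-C9 with a bond order of 1.41 and C9-C6 with a bond order of 1.47.

For scale, the product has C3-C7 measuring 1.57 Å at the product end and C5-C6 measuring 1.58 Å at the product end of the path. Back at the saddle point, the computed structure shows C3-C7 at 2.12 Å at the saddle point. The guess of 2.17 Å for C3-C7 is 0.05 Å longer than the calculated value. The other new bond appears as C5-C6 measuring 2.27 Å at the saddle. The guess of 2.36 Å for C5-C6 is 0.09 Å longer than the calculated value. The carbonyl group on the alkene lies away from the diene (exo), and the other approach is not told here.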